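As drawn in `N#CC[N:9]=[N+:7]=[N-:4].COc1ccc(C[C:8]#[CH:6])cc1>>COc1ccc(C[c:8]2[n:4][n:7][n:9](CC#N)[cH:6]2)cc1`, the azide nitrogen N9 carries a methylene group, and that methylene carries a cyano group. The chain of three nitrogens runs from N9 through the central N7, formally positive, to the terminal N4, formally negative. The second molecule is a terminal alkyne, whose triple bond joins C6 and C8. C6 is the terminal carbon and bears one hydrogen. C8 bears a methylene group, and this methylene links the alkyne to a benzene ring with a methoxy group in the para position. The reaction joins the two ends of the azide to the two ends of the triple bond: N9-C6 forms between the substituted azide nitrogen and the terminal alkyne carbon, and N4-C8 forms between the terminal azide nitrogen and the substituted alkyne carbon. No bond breaks in the drawing. The new ring has five atoms: C6 now bears N9, C8 now bears N4, and C6-C8 and N7-N4 are both ring bonds in it.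

37 reactions that we have computed ourselves make up a card (a summary in numbers, counted over reactions of one class) of this reaction's class: each is, as drawn, a 1,3-dipolar cycloaddition of an azide to an alkyne; they all pair an azide with a terminal alkyne; for each the path counted is the one that bonds the substituted carbon of the alkyne to the terminal nitrogen of the azide. What changes across the card's reactions: the group on the azide's nitrogen and the group on the methylene carbon beside a terminal triple bond; apart from that they are drawn alike. A barrier counts from the separated molecules; all energies are electronic, at ωB97M-V/def2-TZVP//B3LYP-D3(BJ)/def2-SVP in the gas phase. The card's barriers: median 19.4 kcal/mol; eight in ten from 17.6 kcal/mol to 20.5 kcal/mol. Estimating each member by the median of all the others gives a mean absolute error of 0.8 kcal/mol, and 89% of the members come out within two kcal/mol. Without this reaction in the count the card's median, its estimate, is 19.4 kcal/mol. Computed for this reaction itself, the barrier is 19.0 kcal/mol. This barrier lies inside the span in which eight of ten of the card's barriers lie. At 0.4 kcal/mol too high, the estimate's miss is smaller than the card's mean error of 0.8 kcal/mol. At the saddle point, for N9-C6 the card's middle eight tenths run from 2.15 Å to 2.21 Å, the card's estimate is 2.18 Å, the calculated length 2.23 Å; for N4-C8 the card's middle eight tenths run from 2.17 Å to 2.24 Å, the card's estimate is 2.20 Å, the calculated length 2.18 Å. To within 0.03 Å the estimate makes the two forming bonds equally long, whereas the calculation has N9-C6 as the longer.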